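Start with what is drawn. In `c1ccc([CH:9]=[N+:3]=[N-:6])cc1` the carbon C9 carries a phenyl ring and a hydrogen and is joined to N3, which is joined to the terminal N6. In `NC(=O)[CH:7]=[CH2:8]` the alkene carbon C7 carries the primary amide group, and C8 is an unsubstituted methylene end. The product `NC(=O)[C@@H:7]1[N:6]=[N:3][C@@H:9](c2ccccc2)[CH2:8]1` is a ring of five atoms. C9-C8 forms and N6-C7 forms, so the phenyl and the amide sit on the two ring carbons next to the two nitrogens, with C8 between them.

The forecaster reasoned that the carbon end of the diazo compound would act as the nucleophile toward the methylene end of the alkene. It reasoned that the phenyl group should make the diazo partner the better donor, so that the climb should be easier than for a plain alkene. The forecaster thought that trading two pi bonds for two sigma bonds, with the diazo unit used up, should release a great deal of energy.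

Before any energy, the convention: the level is ωB97M-V/def2-TZVP//B3LYP-D3(BJ)/def2-SVP in the gas phase and the energies are given in electronic energy, unless something else is named; a barrier is counted from the separated molecules. For this saddle point the calculation gives a barrier in electronic energy above the separated molecules at ωB97M-V/def2-TZVP//B3LYP-D3(BJ)/def2-SVP in the gas phase that comes to 9.6 kcal/mol. On the height of the climb, the blind forecast of 12.0 kcal/mol for the barrier in electronic energy above the separated molecules at ωB97M-V/def2-TZVP//B3LYP-D3(BJ)/def2-SVP in the gas phase came out 2.4 kcal/mol too high. The energy change from one side to the other is a -37.7 kcal/mol reaction energy in electronic energy between the separate, relaxed molecules of the two sides at ωB97M-V/def2-TZVP//B3LYP-D3(BJ)/def2-SVP in the gas phase. The blind forecast of -40.0 kcal/mol for the reaction energy in electronic energy between the separate, relaxed molecules of the two sides at ωB97M-V/def2-TZVP//B3LYP-D3(BJ)/def2-SVP in the gas phase came out 2.3 kcal/mol too low.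

That same saddle point can be quoted in other kinds of energy. With the vibrational ground level included, one finds a barrier in electronic energy with zero-point energy above the separated molecules at ωB97M-V/def2-TZVP//B3LYP-D3(BJ)/def2-SVP in the gas phase that comes to 11.1 kcal/mol. The enthalpy of activation is the heat content of the transition state minus that of the starting materials, thermal energy included. Here it appears as a barrier in enthalpy above the separated molecules at ωB97M-V/def2-TZVP//B3LYP-D3(BJ)/def2-SVP in the gas phase that comes to 10.5 kcal/mol. The plain harmonic free energy comes next, as a barrier in free energy (harmonic, 1 atm) above the separated molecules at ωB97M-V/def2-TZVP//B3LYP-D3(BJ)/def2-SVP in the gas phase that comes to 23.4 kcal/mol. Treating the soft vibrations separately and changing the standard state leaves a barrier in free energy (low modes after Grimme, 1 M) above the separated molecules at ωB97M-V/def2-TZVP//B3LYP-D3(BJ)/def2-SVP in the gas phase that comes to 22.8 kcal/mol.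

The other question is where the count begins. The two partners can first form a complex, and from that point the computed climb is a barrier in electronic energy above the complex of the two partners at ωB97M-V/def2-TZVP//B3LYP-D3(BJ)/def2-SVP in the gas phase that comes to 15.3 kcal/mol.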